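Start with the groups on and next to the reacting atoms in `COc1ccc([C:5](=O)[O:9]/[CH:8]=[CH:2]\[C:7](C)=[O:1])cc1>>COc1ccc([C:5](=O)[O:1]/[C:7](C)=[CH:2]\[CH:8]=[O:9])cc1`. As drawn, from left to right, this step is a 1,5-shift of an acyl group between the two oxygens of an enol ester of a 1,3-dicarbonyl compound. The acyl group here is a para-methoxybenzoyl group: C5 is a carbonyl carbon that bears its own doubly bonded oxygen and a benzene ring, and that ring carries a methoxy group para to C5. In the reactant C5 is also bonded to O9, and O9 stands on C8, an alkene carbon with one hydrogen. C8 is double-bonded to C2, which bears one hydrogen as well, and this double bond is drawn with O9 and C7 on the same side. C7 is a ketone carbon: it carries a methyl group and its double bond to O1. The reactant therefore has an ester oxygen at one end of the chain of C8, C2 and C7, and a ketone oxygen at the other. The two ends of that chain differ: C7 has the methyl group, C8 a hydrogen. The benzene ring, the methoxy group, the methyl group and the carbonyl oxygen on C5 are the same in both structures. In this step O1-C5 forms and O9-C5 breaks. C7-C2 rises to a double bond and C8-O9 rises to a double bond, while O1-C7 drops to a single bond and C2-C8 drops to a single bond. In the product, an isomer of the reactant, the para-methoxybenzoyl group stands on O1. C7 now bears this ester oxygen, the methyl group and a double bond to C2, drawn with O1 and C8 on the same side, and C8 is an aldehyde carbon with O9 as its carbonyl oxygen. Counted from the reactant at its lowest located minimum: electronic energies, gas phase, geometries from B3LYP-D3(BJ)/def2-SVP throughout. At B3LYP-D3(BJ)/def2-SVP this step's barrier is 20.4 kcal/mol, at B3LYP-D3(BJ)/def2-TZVP 20.3 kcal/mol: a move by -0.1 kcal/mol. In its class, 160 steps computed alike, the same change comes to -0.1 kcal/mol in the median and to between -0.5 kcal/mol and +0.7 kcal/mol in eight of ten: this step lies inside that span. Between B3LYP-D3(BJ)/def2-SVP and B3LYP-D3(BJ)/def2-TZVP the class's median move is small, -0.1 kcal/mol: on a next step of this class computed alike it is the allowance that counts: 0.8 kcal/mol around the barrier at B3LYP-D3(BJ)/def2-SVP with the median added, as in eight of ten or more of these steps. Tried on this step: 20.3 kcal/mol expected, 20.3 kcal/mol found at B3LYP-D3(BJ)/def2-TZVP: off by 0.0 kcal/mol, inside the allowance.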